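Which groups actually sit on the reacting atoms? The drawing settles that much: `CC(C)(C)/[CH:7]=[CH:1]/[CH2:2][B:4]1OCCO1>>CC(C)(C)[C@H:7]([CH:1]=[CH2:2])[B:4]1OCCO1`. On the left, B4 is bonded to C2, a methylene carbon, and carries two oxygens of a ring. C2 is joined to C1, C1 is double-bonded to C7, and C7 bears a tert-butyl group and one hydrogen. On the right, B4 stands on C7, next to that same tert-butyl group, and C1 and C2 make up a terminal alkene. B4-C7 forms and B4-C2 breaks. C2-C1 rises to a double bond, and C1-C7 drops to a single bond. The step drawn here, read from left to right, is a 1,3-borotropic shift of an allylboron compound.

What should such a shift cost? The forecaster pictured a closed arrangement with boron bridging C2 and C7. It reasoned that the ring oxygens would feed the empty orbital on boron and weaken the contact to C7. The forecaster argued that the tert-butyl group on C7 would add to the cost. It judged that a branched boron compound with a terminal alkene should lie above the reactant. It inferred that the transition state should be late. The forecaster inferred a figure for the barrier from these costs. It expected a single transition state with no intermediate. It expected the two bonds to change together.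

Those claims now go to the path itself. Along that path, the level is B3LYP-D3(BJ)/def2-SVP in the gas phase and the energies are given in electronic energy, unless something else is named; a barrier is counted from the minimum at the reactant end of the path. For the bonds at boron, by bond order is meant the Wiberg bond order in the IAO basis.

How far does C7 stand from B4, and what is left of B4-C2? At 25% of the stretch of the path in which the bonds change the electronic energy at B3LYP-D3(BJ)/def2-SVP in the gas phase is 28.6 kcal/mol above the minimum at the reactant end of the path, with B4-C7 at 2.22 Å (bond order 0.19), B4-C2 at 1.59 Å (0.86).

Where does the transition state lie? The transition state comes at 53% of the stretch of the path in which the bonds change. The blind forecast that the transition state would be late does not hold: judged by how far the bond changes have come at the transition state, 53% on average (under 40% early, over 60% late), the transition state is central; the per cent of the stretch says where it lies on the way, which is another measure.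

Where on the stretch does each of B4-C7 and B4-C2 reach its midpoint? B4-C7 is half changed at 50% of the stretch of the path in which the bonds change, and B4-C2 is half changed at 53% of that stretch. The blind forecast that the two bonds would change together along the path is left without a verdict here.

How many stages does the path have? The forecast that the path would run in one stage holds: the path has a single stage.

And how high is the saddle point? The calculation gives a barrier of 40.1 kcal/mol in electronic energy above the minimum at the reactant end of the path at ωB97M-V/def2-TZVP//B3LYP-D3(BJ)/def2-SVP in the gas phase, beside a barrier of 41.3 kcal/mol in electronic energy above the minimum at the reactant end of the path at B3LYP-D3(BJ)/def2-SVP in the gas phase. The blind forecast of 37.0 kcal/mol for the barrier in electronic energy above the minimum at the reactant end of the path at B3LYP-D3(BJ)/def2-SVP in the gas phase came out 4.3 kcal/mol too low.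

Past the saddle point, what remains of B4-C2, and how close is B4 to C7? At 74% of the stretch of the path in which the bonds change the electronic energy at B3LYP-D3(BJ)/def2-SVP in the gas phase is 33.2 kcal/mol above the minimum at the reactant end of the path, with B4-C7 at 1.61 Å (bond order 0.80), B4-C2 at 2.21 Å (0.21). At 74% of that stretch the path is not yet at its end: the energy there lies 30.8 kcal/mol above the minimum at the product end of the path. The step carries a 2.4 kcal/mol reaction energy in electronic energy between the minima at the two ends of the path at B3LYP-D3(BJ)/def2-SVP in the gas phase.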